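The 3,5-difluorophenyl member is drawn as `CC[C@@:6]1(c2cc(F)cc(F)c2)[CH2:9][C:7](=O)[O:5]1>>CC[C:6](c1cc(F)cc(F)c1)=[O:5].O=[C:7]=[CH2:9]`, and the 1,3-dioxolan-2-yl member as `CC[C@:6]1(C2OCCO2)[CH2:9][C:7](=O)[O:5]1>>CC[C:6](C1OCCO1)=[O:5].O=[C:7]=[CH2:9]`. Read from left to right, both reactions drawn here are of one class: each is a [2+2] cycloreversion of a beta-lactone to a ketene and a carbonyl compound.

What stays the same in both reactions is the four-membered ring of the beta-lactone. Its ring atoms, in sequence, are the ring oxygen O5, the fully substituted carbon C6, the methylene carbon C9 and the carbonyl carbon C7, which closes the ring by its bond to O5. C6 also bears an ethyl group in both reactants. The drawn change in the ring is likewise shared: C9-C6 breaks and O5-C7 breaks, and no bond forms between atoms that were previously unconnected. The two bonds that remain each acquire a second bond: C6-O5 rises to a double bond, and C9-C7 rises to a double bond.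

The one group that is changed sits directly on C6, an atom that loses its bond to C9 and keeps its bond to O5. In the 3,5-difluorophenyl member, C6 is bonded to a benzene ring with a fluorine atom at each of the two positions meta to that bond. In the 1,3-dioxolan-2-yl member, C6 is bonded to the carbon that lies between the two oxygen atoms of a five-membered acetal ring. C7 and C9 depart as ketene in both reactions. C6 and O5 become the carbonyl group of a ketone, which carries the ethyl group and the member's own group.

Either member's barrier starts from the reactant at its lowest located minimum; every barrier below is computed at B3LYP-D3(BJ)/def2-SVP in the gas phase; no structure is optimised anew for the other kind of energy: geometries and harmonic frequencies are those of B3LYP-D3(BJ)/def2-SVP; no lower barrier is named where the two lie within 1.0 kcal/mol; to get the zero-point-corrected energy, the harmonic vibrations' zero-point energy is added to the electronic energy. In electronic energy one finds a barrier of 49.1 kcal/mol for the 3,5-difluorophenyl member and of 54.7 kcal/mol for the 1,3-dioxolan-2-yl member; the gap is 5.6 kcal/mol, and the lower barrier is the 3,5-difluorophenyl member's. The barriers in the zero-point-corrected energy are 46.3 kcal/mol for the 3,5-difluorophenyl member and 51.5 kcal/mol for the 1,3-dioxolan-2-yl member: the two lie 5.2 kcal/mol apart, and the 3,5-difluorophenyl member has the lower barrier. The barriers move by -2.8 kcal/mol for the 3,5-difluorophenyl member and by -3.2 kcal/mol for the 1,3-dioxolan-2-yl member between electronic energy and the zero-point-corrected energy: the gap (the 1,3-dioxolan-2-yl member's barrier less the 3,5-difluorophenyl member's) goes from +5.6 kcal/mol to +5.2 kcal/mol and so moves by 0.4 kcal/mol. For the 170 pairs counted in this class, which 138 reactions make up, the same change of the kind of energy moves a barrier by 3.0 kcal/mol in the median and a pair's gap by 0.2 kcal/mol, sizes without sign; eight of ten gaps move by 0.5 kcal/mol or less; where the gap is called in electronic energy, in 129 pairs, the order holds in the zero-point-corrected energy in 124, turns in none and is too close to call in 5; this pair is among those counted. As for a further pair of this class, the gap in electronic energy carries over to the zero-point-corrected energy as it is, within 0.5 kcal/mol in eight cases of ten; the barriers themselves move at least twice as far: 3.0 kcal/mol in the median against 0.2 kcal/mol; none of these numbers says how accurate the harmonic treatment is. For this pair the gap's move is 0.4 kcal/mol: within the 0.5 kcal/mol that covers eight cases of ten; and the order stands: the lower barrier is the 3,5-difluorophenyl member's in electronic energy and in the zero-point-corrected energy.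

How often such an estimate holds was counted on some computed cases of the class; for further cases it may hold less often.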